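What does it cost, and how far must each bond have changed at the transition state, to turn the two reactants of this step into its products? The step as drawn is `c1(Oc2c(OCCCc3[c:6](cncc3)[O-:7])cccn2)cc(Cl)cc(c1)Cl.C[CH2:9][Br:2]>>C[CH2:9][O:7][c:6]1cnccc1CCCOc1cccnc1Oc1cc(Cl)cc(Cl)c1.[Br-:2]`.

As drawn, the step is a substitution of halide by an aryloxide.

Begin with the reacting atoms. In the substrate, O7 carries the formal negative charge and is bonded to C6, a ring carbon. The neighbouring ring carbon bears a chain of three methylene groups, and beyond the chain the substrate holds two further rings, one of them with two chlorine atoms. In the bromoethane, C9 is a methylene carbon that bears a methyl group and Br2. Two bonds are drawn as changing: O7-C9 forms and C9-Br2 breaks. In the products, O7 is an ether oxygen bonded to both C6 and C9, and the negative charge sits on bromide.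

This raises four questions. How long are the two bonds at the saddle point? What are their bond orders there? Which partner gives electrons? How high does the barrier lie?

In the reactant the computation shows a C9-Br2 length of 1.98 Å at the reactant end. The saddle point shows 2.08 Å for O7-C9 and 2.44 Å for C9-Br2 in the transition structure. The optimised product has O7-C9 measuring 1.45 Å at the end of the path.

For the degree of bonding, GFN2-xTB gave both the charges and the Wiberg bond orders. The saddle point has an O7-C9 bond order of 0.30 at the saddle and a C9-Br2 bond order of 0.52. O7-C6 is drawn as a single bond on both sides, and the saddle point gives an O7-C6 bond order of 1.28.

As for the electrons, the substrate has given up charge at the transition state, and the bromoethane has taken up charge at the saddle point.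

That leaves the energy. The origin of geometries and energies is a neural network potential named OrbMol v2. For the energies, the scale is gas-phase free energy (low modes treated after Grimme, 298 K, 1 atm), from the isolated molecules, where nothing else is named. The calculation returns a 17.5 kcal/mol barrier. Where does the step finish? It finishes with a reaction energy of -0.7 kcal/mol between the isolated, relaxed molecules of the two sides. The path was traced from a single starting conformer. The potential was built to copy ωB97M-V in def2-TZVPD.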